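`C=[CH:2][NH:1][CH:7](O)[CH2:9]O`

You have a nitrogen, N1, with a vinyl group on one side and a two-carbon chain with two hydroxyl groups on the other: `C=[CH:2][NH:1][CH:7](O)[CH2:9]O>>C=[C-:2]/[NH+:1]=[CH:7]/O.O[CH3:9]`. A class means here the same pattern of bonds that form, break or change their order, between the same elements; its members are steps of two public data sets, computed anew.

What is the reactant? It is a secondary amine: N1 carries one hydrogen and two carbons, C2 and C7. C2 is the vinyl carbon next to nitrogen. It bears H2 and a double bond to the terminal methylene carbon. C7 bears a hydroxyl group, one hydrogen and the carbon C9, so nitrogen and oxygen sit on the same carbon. C9 carries the second hydroxyl group and two hydrogens of its own.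

Which bonds must change? Read the two sides atom by atom. H2 stands on C2 on the left and on C9 on the right: C2-H2 breaks and C9-H2 forms. Are C2 and C9 bonded to each other in the reactant? They are separate atoms of the chain, with N1 and C7 between them. C7 and C9 are bonded on the left and stand in different molecules on the right: C7-C9 breaks. N1 and C7 share a single bond on the left and a double bond on the right: C7-N1 rises to a double bond.

What comes away? C9 leaves with its hydroxyl group, its two hydrogens and H2 as methanol, `CO`. The other product is `C=[C-:2]/[NH+:1]=[CH:7]/O`. What is new in it? C2 now bears a formal negative charge, and N1, doubly bonded to C7, bears a formal positive charge.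

On geometries from B3LYP-D3(BJ)/def2-SVP throughout: electronic energies in the gas phase, with barriers from the minimum at the reactant end of the path. This step's barrier reads 93.4 kcal/mol at M06-2X/def2-TZVP and 93.7 kcal/mol at ωB97M-V/def2-TZVP, a move by +0.3 kcal/mol. For that change the class's median is +0.3 kcal/mol over 48 steps computed alike; eight of ten lie between -0.4 kcal/mol and +1.1 kcal/mol; this step lies inside that span. A small median move, +0.3 kcal/mol: what counts on a next step of this class computed alike is the allowance, 0.8 kcal/mol around the barrier at M06-2X/def2-TZVP with the median added: it held in eight of ten or more of these steps. On this step itself 93.4 kcal/mol with the median added gives 93.7 kcal/mol, 0.0 kcal/mol from the 93.7 kcal/mol at ωB97M-V/def2-TZVP: within that allowance; taken as it is, the barrier at M06-2X/def2-TZVP misses that at ωB97M-V/def2-TZVP by 0.3 kcal/mol; this step is itself among the 48 steps counted.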